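`Fc1ccc(-c2cccc[n:4]2)cc1.[CH2:5]1[O:6][O:1]1`

Start with the drawing. N4 is the ring nitrogen of a pyridine, and the ring carbon next to it carries a phenyl ring with a fluorine at its far end. The partner is a three-membered ring of one carbon and two oxygens. Its carbon is C5, and its oxygens are O6 and O1. The whole step is drawn as `Fc1ccc(-c2cccc[n:4]2)cc1.[CH2:5]1[O:6][O:1]1>>Fc1ccc(-c2cccc[n+:4]2[O-:6])cc1.[CH2:5]=[O:1]`.

The step drawn here, read from left to right, is an oxidation of a pyridine at nitrogen to its N-oxide by a dioxirane.

As drawn, N4-O6 forms, O6-O1 breaks and O6-C5 breaks, while O1-C5 rises to a double bond in the formaldehyde that leaves.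

From the structures one would expect the weak peroxide link to give way readily, which would keep the barrier down. The forecaster reasoned that a pyridine nitrogen was a weaker nucleophile than an aliphatic amine nitrogen, so the barrier should sit above that of such amines. The aryl group next to N4 should hinder the approach to the lone pair. It should also drain electron density from the ring, and both effects should push the barrier up. The fluorine should be too remote to add much. The forecaster thought that opening the ring would cost energy. It reasoned that the carbonyl double bond and the new nitrogen-oxygen bond would return considerably more. The step should therefore run strongly downhill.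

Now for numbers. The setting, unless another is named: electronic energy, ωB97M-V/def2-TZVP//B3LYP-D3(BJ)/def2-SVP, the gas phase, with a barrier measured from the separated molecules. The climb to the saddle point comes out as a 20.0 kcal/mol barrier in electronic energy above the separated molecules at ωB97M-V/def2-TZVP//B3LYP-D3(BJ)/def2-SVP in the gas phase. The blind forecast of 12.0 kcal/mol for the barrier in electronic energy above the separated molecules at ωB97M-V/def2-TZVP//B3LYP-D3(BJ)/def2-SVP in the gas phase turned out 8.0 kcal/mol too low.

Zero-point energy comes first among the other kinds, with a 20.2 kcal/mol barrier in electronic energy with zero-point energy above the separated molecules at ωB97M-V/def2-TZVP//B3LYP-D3(BJ)/def2-SVP in the gas phase. Enthalpy gives a 20.0 kcal/mol barrier in enthalpy above the separated molecules at ωB97M-V/def2-TZVP//B3LYP-D3(BJ)/def2-SVP in the gas phase. Free energy comes next, at a 31.9 kcal/mol barrier in free energy (harmonic, 1 atm) above the separated molecules at ωB97M-V/def2-TZVP//B3LYP-D3(BJ)/def2-SVP in the gas phase. Handling the low modes differently gives a 32.2 kcal/mol barrier in free energy (low modes after Grimme, 1 atm) above the separated molecules at ωB97M-V/def2-TZVP//B3LYP-D3(BJ)/def2-SVP in the gas phase. The standard state of a free energy for dissolved molecules is a concentration of a mole per litre for each species. On that footing the calculation has a 30.0 kcal/mol barrier in free energy (harmonic, 1 M) above the separated molecules at ωB97M-V/def2-TZVP//B3LYP-D3(BJ)/def2-SVP in the gas phase. The low-mode version of it is a 30.3 kcal/mol barrier in free energy (low modes after Grimme, 1 M) above the separated molecules at ωB97M-V/def2-TZVP//B3LYP-D3(BJ)/def2-SVP in the gas phase.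

Now keep the geometries and change the method: the barrier in electronic energy above the separated molecules in the gas phase, always with the saddle point and the minima on both sides as optimised at B3LYP-D3(BJ)/def2-SVP, comes to 9.0 kcal/mol at B3LYP-D3(BJ)/def2-SVP, 8.6 kcal/mol at B3LYP-D3(BJ)/6-31G(d), 14.2 kcal/mol at PBE0-D3(BJ)/def2-TZVP, 19.0 kcal/mol at ωB97X-D/def2-TZVP and 20.0 kcal/mol at ωB97M-V/def2-TZVP. Taking the other levels in turn, with B3LYP-D3(BJ)/def2-SVP as the reference, B3LYP-D3(BJ)/6-31G(d)//B3LYP-D3(BJ)/def2-SVP moves the barrier, counted from the separated molecules, by no more than 0.4 kcal/mol, in electronic energy in the gas phase: the two values count as about the same. Next, with B3LYP-D3(BJ)/def2-SVP as the reference, PBE0-D3(BJ)/def2-TZVP//B3LYP-D3(BJ)/def2-SVP gives a barrier, counted from the separated molecules, that is 5.2 kcal/mol higher, in electronic energy in the gas phase. Then, with B3LYP-D3(BJ)/def2-SVP as the reference, ωB97X-D/def2-TZVP//B3LYP-D3(BJ)/def2-SVP gives a barrier, counted from the separated molecules, that is 10.0 kcal/mol higher, in electronic energy in the gas phase.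

The surroundings change at the end. Starting with a polar solvent, the barrier, counted from the separated molecules, falls by 7.6 kcal/mol on the way from the gas phase into a conductor-like polarizable continuum model of acetonitrile, at B3LYP-D3(BJ)/def2-SVP, in electronic energy. Staying with that solvent, the barrier, counted from the separated molecules, falls by 5.0 kcal/mol on the way from the gas phase into the SMD (solvation model based on density) continuum model of acetonitrile, at B3LYP-D3(BJ)/def2-SVP, in electronic energy. A second solvent comes in here: the barrier, counted from the separated molecules, falls by 3.8 kcal/mol on the way from the gas phase into a conductor-like polarizable continuum model of toluene, at B3LYP-D3(BJ)/def2-SVP, in electronic energy. Once more with that solvent, the barrier, counted from the separated molecules, falls by 2.4 kcal/mol on the way from the gas phase into the SMD (solvation model based on density) continuum model of toluene, at B3LYP-D3(BJ)/def2-SVP, in electronic energy.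

That leaves where the step ends up. The step has a reaction energy of -26.5 kcal/mol in electronic energy between the minima at the two ends of the path at ωB97M-V/def2-TZVP//B3LYP-D3(BJ)/def2-SVP in the gas phase. The same path shows a reaction energy of -32.5 kcal/mol in electronic energy between the minima at the two ends of the path at B3LYP-D3(BJ)/def2-SVP in the gas phase. The step also has a reaction energy of -25.5 kcal/mol in electronic energy between the separate, relaxed molecules of the two sides at ωB97M-V/def2-TZVP//B3LYP-D3(BJ)/def2-SVP in the gas phase. The blind forecast of -34.0 kcal/mol for the reaction energy in electronic energy between the separate, relaxed molecules of the two sides at ωB97M-V/def2-TZVP//B3LYP-D3(BJ)/def2-SVP in the gas phase turned out 8.5 kcal/mol too low.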